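I start from the drawing: `C1CC[CH:7]=[N+:3]([O-:8])C1.C/[CH:5]=[N:1]/C>>C[C@H:5]1[C@H:7]2CCCC[N:3]2[O:8][N:1]1C`. C7-C5 has to form, and O8-N1 has to form. C7-N3 drops to a single bond, and C5-N1 drops to a single bond. The step drawn here, read from left to right, is a 1,3-dipolar cycloaddition of a nitrone to an imine. This way round is one of two ways in which these two partners could add; calculation alone does not settle which way such partners take in an experiment.

I sort the atoms now: partner A is `[O-:8][N+:3]1=[CH:7]CCCC1`, which bears N3, C7 and O8, and partner B is `C/[CH:5]=[N:1]/C`, which bears N1 and C5. Partner A is a six-membered ring. In it, N3 is bonded to O8 and to C7, and C7 carries one hydrogen. In partner B, C5 carries a methyl group and one hydrogen, and N1 carries a methyl group. Each partner brings two reacting ends. I pair them: C7 goes to C5, and O8 goes to N1. I write down what is open. Which new bond has come further at the saddle point? Which partner gives electrons to the other? What does each partner pay to bend? How high is the climb?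

I take the geometry now. The transition state here is endo. The optimised structure has lengths of 1.90 Å for C7-C5 and 2.11 Å for O8-N1 at the transition state. The product end has C7-C5 at 1.57 Å at the product end of the path and O8-N1 at 1.50 Å.

Lengths alone leave me short of an answer, so I turn to bond orders, and charges are IAO charges and bond orders are Wiberg bond orders in the IAO basis, at B3LYP-D3(BJ)/def2-SVP. The saddle point carries C7-C5 with a bond order of 0.57 at the transition state and O8-N1 with a bond order of 0.36. At the transition state, O8-N1 is less advanced than C7-C5. Measured along each bond's own change, C7-C5 stands at 60% of its change in bond order at the transition state, and O8-N1 stands at 41% of its change in bond order. On average the two forming bonds stand at 50% of their change in bond order, and the saddle point is central. And the two bonds drawn double in the partners? The same structure has C7-N3 with a bond order of 1.20 at the transition state and C5-N1 with a bond order of 1.39. Along the path the bonds change in one stage.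

Now the electrons. Partner A has given up 0.09 e of charge at the transition state, and partner B has taken up 0.09 e of charge at the transition state. I check the frontier orbitals on that same question: the gap from the HOMO of partner A to the LUMO of partner B at B3LYP-D3(BJ)/def2-SVP, 5.7 eV, is smaller than the gap from the HOMO of partner B to the LUMO of partner A at B3LYP-D3(BJ)/def2-SVP, 6.3 eV.

Energies come next, and unless the sentence names something else, read every energy as free energy (low modes after Grimme, 1 M) at ωB97M-V/def2-TZVP on geometries from B3LYP-D3(BJ)/def2-SVP in the gas phase and every barrier as measured from the complex of the two partners. I begin with the bending. The electronic distortion energy of partner A at B3LYP-D3(BJ)/def2-SVP in the gas phase, 19.8 kcal/mol, and that of partner B, 19.0 kcal/mol, are about the same. Once bent, the two partners meet with an electronic interaction energy of -21.8 kcal/mol between the two distorted partners at the transition state at B3LYP-D3(BJ)/def2-SVP in the gas phase.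

How high is the climb? The calculation gives a barrier of 33.0 kcal/mol at ωB97M-V/def2-TZVP//B3LYP-D3(BJ)/def2-SVP in the gas phase, in free energy (low modes after Grimme, 1 M), above the complex of the two partners. Where does the step end? I close the path with a 13.9 kcal/mol reaction energy at ωB97M-V/def2-TZVP//B3LYP-D3(BJ)/def2-SVP in the gas phase, in free energy (low modes after Grimme, 1 M), between the minima at the two ends of the path.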